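Which bonds change in the step `CCO[C:7]1=[CH:11][C@H:5]2[CH2:9][CH2:10][C@@H:1]1[C:3](C#N)=[C:4]2C#N>>CCO[c:7]1[cH:11][cH:5][c:4](C#N)[c:3](C#N)[cH:1]1.[CH2:9]=[CH2:10]`, and what barrier does it carry?

Two bonds have to be broken, C5-C9 and C1-C10, and none has to be made. As drawn, from left to right, this step is a retro-Diels-Alder loss of an alkene from a bicyclooctadiene to an arene.

The reactant `CCO[C:7]1=[CH:11][C@H:5]2[CH2:9][CH2:10][C@@H:1]1[C:3](C#N)=[C:4]2C#N` has two bridgehead carbons, C1 and C5, each bearing one hydrogen. Three two-carbon bridges join them, which gives three six-membered rings that share these two atoms. One bridge consists of the methylene carbons C9 and C10, linked by a single bond, with C10 on C1 and C9 on C5. The second bridge is the double bond C7-C11: C7 stands on C1 and bears the ethoxy group through its oxygen, and C11 stands on C5 and bears one hydrogen. The third bridge is the double bond C3-C4: C3 stands on C1, C4 stands on C5, and each bears a cyano group.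

Once C5-C9 and C1-C10 are broken, C9-C10 rises to a double bond, and the two methylene carbons leave as ethene, `C=C`. The remaining six carbons stay bonded in one ring. In it, C5-C11, C5-C4, C1-C7 and C1-C3 gain double-bond character, and C7-C11 and C3-C4, drawn double in the reactant, are now bonds of that same ring. The product `CCO[c:7]1[cH:11][cH:5][c:4](C#N)[c:3](C#N)[cH:1]1` is a benzene ring in which C1 and C5 each keep their one hydrogen, and the ethoxy group on C7 stands across the ring from C4.

Geometries from B3LYP-D3(BJ)/def2-SVP; on them electronic energies in the gas phase, barriers from the reactant at its lowest located minimum. 32.5 kcal/mol at B3LYP-D3(BJ)/def2-SVP, 30.0 kcal/mol at B3LYP-D3(BJ)/def2-TZVP: this step's barrier moves by -2.5 kcal/mol between the two. Of its class 112 steps are computed alike: for them that move has a median of -2.5 kcal/mol, and eight of ten lie between -2.8 kcal/mol and -2.1 kcal/mol: this step lies inside that span. For a next step of this class computed alike: add the class's median to the barrier at B3LYP-D3(BJ)/def2-SVP and allow for 0.4 kcal/mol: in eight of ten or more of these steps the sum lay that near the barrier at B3LYP-D3(BJ)/def2-TZVP. On this step itself 32.5 kcal/mol with the median added gives 30.0 kcal/mol, 0.0 kcal/mol from the 30.0 kcal/mol at B3LYP-D3(BJ)/def2-TZVP: within that allowance; without the median added the miss is 2.5 kcal/mol; this step is itself among the 112 steps counted. This step's barrier is better taken from ωB97M-V/def2-TZVP, which on the same geometries gives 38.8 kcal/mol.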